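Let us begin with what is on the board, `COC(=O)O[CH:2]=[CH2:3].C1CC1[C:4](=[O:9])[O:5][OH:1]>>COC(=O)O[C@@H:2]1[CH2:3][O:1]1.C1CC1[C:4]([OH:9])=[O:5]`. On the left, C2 carries the oxygen of a methyl carbonate group and one hydrogen, and its neighbour C3 is a bare methylene end. In the partner, C4 carries a cyclopropyl group, the carbonyl oxygen O9 and the peroxide oxygen O5. O5 is joined to O1, and O1 holds H1. Reading across the arrow, we see that C3-O1, C2-O1 and H1-O9 form, while O1-O5 and O1-H1 break. We also see that C3-C2 drops to a single bond, O5-C4 rises to a double bond and C4-O9 drops to a single bond. The step drawn here, read from left to right, is an epoxidation of an alkene by a peracid (the Prilezhaev reaction).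

From these structures the forecaster reasoned that all five bond changes would belong to a single transition state with no intermediate. The forecaster argued that the lone pairs of the oxygen on C2 should make the double bond more nucleophilic than in a plain terminal alkene. It judged that the carbonate ester group would withdraw some of that density. It thought the cyclopropyl group would perturb only weakly. The forecaster concluded that the barrier should lie clearly below that of a simple alkene. The forecaster expected C3-O1 to change before H1-O9, with the proton shift to O9 as the last event. The transition state should lie early, with the peroxide bond only partly stretched and the new carbon-oxygen bonds long.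

Now we walk along the path, and unless the sentence names something else, read every energy as electronic energy at B3LYP-D3(BJ)/def2-SVP in the gas phase and every barrier as measured from the complex of the two partners. Bond orders are Wiberg bond orders in the IAO basis. Let us look at C3-O1 and O1-O5 here: at 24% of the stretch of the path in which the bonds change, the electronic energy at B3LYP-D3(BJ)/def2-SVP in the gas phase is 24.6 kcal/mol above the complex of the two partners, with C3-O1 at 2.11 Å (bond order 0.25), C2-O1 at 2.31 Å (0.15), H1-O9 at 1.66 Å (0.13), O1-H1 at 1.00 Å (0.74), O1-O5 at 1.75 Å (0.63).

Where does the transition state lie? 33% of the stretch of the path in which the bonds change lies before the transition state. On its position, the blind forecast that the transition state would be early holds: at the transition state the several forming and breaking bonds stand, on average, at 27% of their change in bond order; under 40% counts as early and over 60% as late, so it is early; the per cent of the stretch measures something else, the place on the way.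

How high does it stand? The calculation gives a barrier of 34.1 kcal/mol at ωB97M-V/def2-TZVP//B3LYP-D3(BJ)/def2-SVP in the gas phase, in electronic energy, above the complex of the two partners. Beside it stands a barrier of 25.8 kcal/mol at B3LYP-D3(BJ)/def2-SVP in the gas phase, in electronic energy, above the complex of the two partners. The blind forecast of 13.0 kcal/mol for the barrier in electronic energy above the complex of the two partners at B3LYP-D3(BJ)/def2-SVP in the gas phase came out 12.8 kcal/mol too low.

Do the bonds change together or one after the other? The blind forecast that C3-O1 would change before H1-O9 along the path holds: along the path H1-O9 lags behind C3-O1. Between the two new carbon-oxygen bonds, along the path C2-O1 lags behind C3-O1. For the peroxide link and the new bond to the proton, along the path O1-O5 changes before H1-O9. Turning to the two bonds of H1, along the path H1-O9 and O1-H1 change together. As for the shape of the profile, the blind forecast that the path would run in one stage holds: the path runs in one stage.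

Now we follow H1 between O1 and O9: at 100% of the stretch of the path in which the bonds change, the electronic energy at B3LYP-D3(BJ)/def2-SVP in the gas phase is 27.2 kcal/mol below the complex of the two partners, with C3-O1 at 1.42 Å (bond order 0.94), C2-O1 at 1.57 Å (0.83), H1-O9 at 1.00 Å (0.71), O1-H1 at 1.64 Å (0.14), O1-O5 at 2.47 Å (0.01). The path goes on beyond the point at 100% of that stretch: the energy there is still 18.4 kcal/mol above the minimum at the product end of the path. We end with a reaction energy of -45.6 kcal/mol at B3LYP-D3(BJ)/def2-SVP in the gas phase, in electronic energy, between the minima at the two ends of the path.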